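The one bond to make in `C/[CH:1]=[CH:8]/[CH:7]=[CH:6]\[C:4](Br)=[C:3]=O>>C[C@@H:1]1[CH:8]=[CH:7][CH:6]=[C:4](Br)[C:3]1=O` is C3-C1, which joins the central ketene carbon to the far end of the diene, and no bond breaks. The starting material is an open-chain ketene. C3 is double-bonded to oxygen on one side and to C4 on the other. C4 carries the bromine and is joined by a single bond to C6, where the diene begins; that diene runs through C7 and C8 to C1. C1 carries the methyl group and one hydrogen, and C6, C7 and C8 carry one hydrogen each. In the same step C3-C4, C6-C7 and C8-C1 each drop to a single bond, and C4-C6 and C7-C8 each rise to a double bond. The product is a ketone with a new six-membered carbon ring. C3 now bears the ketone oxygen and two ring carbons, and C1 is a saturated stereocentre bearing methyl and hydrogen.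

For this reaction's class there is a card (the numbers of one class's reactions, counted together), made from 33 reactions that we computed ourselves; as drawn, each is a six-electron ring closure of a dienylketene to a cyclohexa-2,4-dienone; these reactions all start from a dienylketene with an (E) methyl group on the diene's end carbon and a group on the ketene's outer carbon. The level is ωB97M-V/def2-TZVP//B3LYP-D3(BJ)/def2-SVP in the gas phase, the energies are electronic, and a barrier counts from the minimum at the reactant end of the path. The card's barriers: median 8.9 kcal/mol; eight in ten from 4.7 kcal/mol to 10.9 kcal/mol. As an estimate for a member left out, the median of the others has a mean absolute error of 1.6 kcal/mol; for 67% of the members it lies within two kcal/mol. The card's estimate for this reaction, made without it, comes to 9.0 kcal/mol. The barrier that the calculation finds for this reaction is 6.6 kcal/mol. Held against the range that eight in ten of the card's barriers fill, this barrier lies inside it. The estimate is 2.4 kcal/mol too high; this miss is larger than the card's mean error, 1.6 kcal/mol. At the saddle point, C3-C1: between 2.16 Å and 2.32 Å in eight of ten of the card's reactions, 2.23 Å by the card's estimate, 2.27 Å in the calculation.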